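Let us begin with what the forecaster has in front of it: the drawn structures, the bonds that change, the level and the medium. What it cannot see is any energy, any length or any bond order from the calculation. So we put the same drawing on the board: `c1c(Cl)ccc(/C=C/C(c2ccc(cc2)/N=N/c2c(O)[cH:7][cH:8][cH:6][c:1]2[O:2][C:5](C)(C)[CH:10]=[CH2:9])=O)c1Cl>>c1(Cl)cc(c(cc1)/C=C/C(c1ccc(cc1)/N=N/C1=C([CH:7]=[CH:8][C@H:6]([C:1]1=[O:2])[CH2:9][CH:10]=[C:5](C)C)O)=O)Cl`.

In kind, the step is a Claisen rearrangement of an allyl aryl ether.

Let us read the labels together. In the reactant, O2 joins the ring carbon C1 to the tertiary carbon C5, and C5 carries two methyl groups and the vinyl group C10-C9. C6 is a ring carbon next to C1 and bears a hydrogen. The other ring neighbour of C1 carries the azo group, and the next ring carbon carries the hydroxyl group. C5-O2 breaks and C9-C6 forms. In the product, C6 carries a hydrogen and the new side chain, C1 is a ketone carbon double bonded to O2, C5 is double bonded to C10, and C9-C10 has dropped to a single bond.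

Now we follow the forecaster's thinking. The forecaster reasoned that the ring should partly lose its aromatic character on the climb, and that this would cost energy. It expected the two methyl groups on C5 to weaken the carbon-oxygen bond. It expected them to stabilize a partial positive charge at C5 as well. They should also place the new alkene at a more substituted position. The forecaster concluded that these effects would lower the barrier. The neighbouring azo group should destabilize the reactant ether and help push the allyl fragment out of the ring plane. Mistaking the hydroxyl group, which is a π donor, for an acceptor, the forecaster reasoned that the azo and hydroxyl groups should also accept electron density as the ring becomes a dienone, and that this should give a further small reduction.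

The forecaster pictured a dissociative saddle point. It reasoned that the tertiary centre would let the carbon-oxygen bond stretch well before the new bond is established. It expected the forming bond to be long too, because bond breaking should outrun bond making.

Now we turn to the calculation. The neural network potential OrbMol v2 gave energies and geometries. Gas-phase electronic energy is meant, counted from the minimum at the start of the path, except where stated.

How high is the saddle point? The computation yields a barrier of 30.1 kcal/mol. The blind forecast of 29.0 kcal/mol for the barrier lies 1.1 kcal/mol under the calculated value. For the step as a whole we have a reaction energy that comes to 1.1 kcal/mol from the first minimum to the last. A single starting conformer lies behind the barrier.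

What does the saddle point look like, bond by bond? The Wiberg bond orders stem from GFN2-xTB. The bond being broken and the bond being made show a C5-O2 bond order of 0.26 at the saddle and a C9-C6 bond order of 0.30. Around the ring we read a C1-C6 bond order of 1.19, a C6-C8 bond order of 1.29 and a C8-C7 bond order of 1.55. At O2 and along the allyl chain we read an O2-C1 bond order of 1.47, a C10-C5 bond order of 1.38 and a C9-C10 bond order of 1.52.

Now the lengths, with the carbon-oxygen bond on the board. The reactant has C5-O2 measuring 1.46 Å at the start of the path, and the saddle point has C5-O2 at 2.11 Å at the transition state. The forecast of 2.25 Å for C5-O2 is 0.14 Å longer than the calculated value.

Last comes the new carbon-carbon bond. The product has C9-C6 of length 1.57 Å at the product end of the path, and the saddle point has a C9-C6 distance of 2.22 Å at the saddle point. The guess of 2.45 Å for C9-C6 is 0.23 Å longer than the calculated value. The potential mimics ωB97M-V in def2-TZVPD. A fit to DFT on related steps lowered the energy of the saddle point by three tenths of a kcal/mol.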